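How does `CCON=O` come apart into `C=O` and `CN=O`, and what does that cost?

Let's begin with the drawing, because a good deal can be read from it with nothing but a pencil. Here is the reaction with its labels: `O=[N:8][O:5][CH2:3][CH3:6]>>[O:5]=[CH2:3].O=[N:8][CH3:6]`. Walk along the chain. C6 is a methyl carbon, and it sits on the methylene carbon C3. C3 carries O5, and O5 is joined to N8. N8 carries a terminal oxygen through a double bond, and that oxygen stays where it is on both sides of the arrow.

Now compare the two sides. On the right, C6 sits on N8, and O5 is left on C3 with no other heavy neighbour. So the methyl group has passed from C3 to N8. One bond forms and two break: C6-N8 is the new bond, while C3-C6 and O5-N8 are lost. C3-O5 rises to a double bond. At the transition state the reacting atoms C3, O5, N8 and C6 form a ring of four atoms.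

Before any number, ask what one would expect from these structures alone. The forecaster reasoned that a four-centre shift of an alkyl group across a breaking sigma bond would overlap poorly, and that the barrier should be high. It reasoned that O5-N8 would be the weak bond, primed to lengthen. It thought that stretching that bond would free the nitroso end to accept the methyl group. The forecaster expected the methyl shift to be costly, because C6 would have to swing toward N8 while C3-C6 loosened. It expected that shift to wait until the nitrogen end had pulled away and carbonyl character had begun to develop at C3. So O5-N8 was expected to change before C6-N8. The forecaster expected the transition state to be central. The forecaster expected the path to run in two stages. It would open with a loosening of the nitrogen-oxygen bond, and the methyl migration and the forming carbonyl would come next.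

Now let's follow the atoms along the path, and two conventions come first. The level is B3LYP-D3(BJ)/def2-SVP in the gas phase and the energies are given in electronic energy, unless something else is named; a barrier is counted from the minimum at the reactant end of the path. The bond orders are of Wiberg's kind, in the IAO basis.

Partway up the climb, keep your eye on the gap that C6 has to close to N8 and on the two bonds that are to go. 26% into the stretch of the path in which the bonds change, the electronic energy at B3LYP-D3(BJ)/def2-SVP in the gas phase stands at 30.7 kcal/mol above the minimum at the reactant end of the path; C6-N8 is 2.37 Å long (bond order 0.03), C3-C6 is 1.59 Å long (0.99), O5-N8 is 1.66 Å long (0.76).

Next we go to the top of the path. Where does the transition state lie? The transition state comes at 58% of the stretch of the path in which the bonds change. The blind forecast that the transition state would be central holds: judged by how far the bond changes have come, the transition state is central.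

How high is that top? The climb comes out as a barrier in electronic energy above the minimum at the reactant end of the path at B3LYP-D3(BJ)/def2-SVP in the gas phase that comes to 64.2 kcal/mol. Beside it stands a barrier in electronic energy above the minimum at the reactant end of the path at ωB97M-V/def2-TZVP//B3LYP-D3(BJ)/def2-SVP in the gas phase that comes to 69.8 kcal/mol. The blind forecast of 57.0 kcal/mol for the barrier in electronic energy above the minimum at the reactant end of the path at B3LYP-D3(BJ)/def2-SVP in the gas phase came out 7.2 kcal/mol too low.

Do the bonds change together or one after the other? Take the three in turn. O5-N8 is half changed at 46% of the stretch of the path in which the bonds change; C3-C6 is half changed at 54% of that stretch; C6-N8 is half changed at 63% of that stretch. The blind forecast that O5-N8 would change before C6-N8 along the path has the numbers leaning in its favour: they put O5-N8 ahead, though not by enough on every measure for a firm call. The forecast that the path would run in two stages does not hold: the path has a single stage.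

Beyond the top, go back to the same three bonds and read them once more, the way you did on the climb. 74% into the stretch of the path in which the bonds change, the electronic energy at B3LYP-D3(BJ)/def2-SVP in the gas phase stands at 57.0 kcal/mol above the minimum at the reactant end of the path; C6-N8 is 2.01 Å long (bond order 0.66), C3-C6 is 2.41 Å long (0.13), O5-N8 is 2.11 Å long (0.14).

At 74% of that stretch the path is not yet at its end: the energy there lies 41.4 kcal/mol above the minimum at the product end of the path. The step as a whole carries a reaction energy of 15.6 kcal/mol in electronic energy between the minima at the two ends of the path at B3LYP-D3(BJ)/def2-SVP in the gas phase.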